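`N#CC[N:1]=[N+:8]=[N-:6].O=[N+]([O-])c1ccc([C:9]#[CH:5])cc1`

Two bonds have to be made, N1-C5 and N6-C9, in the step `N#CC[N:1]=[N+:8]=[N-:6].O=[N+]([O-])c1ccc([C:9]#[CH:5])cc1>>N#CC[n:1]1[n:8][n:6][c:9](-c2ccc([N+](=O)[O-])cc2)[cH:5]1`. N1 is the azide nitrogen that carries the cyanomethyl group, and N6 is the terminal nitrogen at the far end of the chain N1, N8, N6. C5 is the alkyne carbon that bears hydrogen, and C9 is the alkyne carbon that bears the para-nitrophenyl ring. The bond C5-C9 is drawn triple in `[CH:5]#[C:9]c1ccc([N+](=O)[O-])cc1`, the bond N8-N6 is drawn double in `N#CC[N:1]=[N+:8]=[N-:6]`, and each of them stands as a ring bond in `N#CC[n:1]1[cH:5][c:9](-c2ccc([N+](=O)[O-])cc2)[n:6][n:8]1`. All atoms of both reactants reappear in the product, which is drawn with a five-membered ring of three nitrogens and two carbons. Read around that ring, the atoms run N1, N8, N6, C9, C5 and back to N1. C5 keeps its hydrogen, and the cyano and nitro groups stand in the product as they stood in the reactants.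

As drawn, from left to right, this step is a 1,3-dipolar cycloaddition of an azide to an alkyne.

How high is the barrier of this step? How much energy separates the two sides? And by how much does each number differ from one level to another, for this one saddle point?

The saddle point and the minima on both sides were optimised at B3LYP-D3(BJ)/def2-SVP, and every other level named below is a single point on those structures. The level is B3LYP-D3(BJ)/def2-SVP in the gas phase, the energies are given in electronic energy and a barrier is counted from the separated molecules, unless something else is named. The step then comes out with a 13.9 kcal/mol barrier at B3LYP-D3(BJ)/def2-SVP in the gas phase, in electronic energy, above the separated molecules. Between the two sides, the calculation finds a reaction energy of -75.1 kcal/mol at B3LYP-D3(BJ)/def2-SVP in the gas phase, in electronic energy, between the separate, relaxed molecules of the two sides.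

What becomes of these numbers when the basis set alone is exchanged? The first single point yields a 17.5 kcal/mol barrier at B3LYP-D3(BJ)/def2-TZVP//B3LYP-D3(BJ)/def2-SVP in the gas phase, in electronic energy, above the separated molecules. For the two sides it yields a reaction energy of -66.7 kcal/mol at B3LYP-D3(BJ)/def2-TZVP//B3LYP-D3(BJ)/def2-SVP in the gas phase, in electronic energy, between the separate, relaxed molecules of the two sides. Set against the level of the geometry, from B3LYP-D3(BJ)/def2-SVP to B3LYP-D3(BJ)/def2-TZVP//B3LYP-D3(BJ)/def2-SVP the barrier, counted from the separated molecules, rises by 3.6 kcal/mol; both barriers are in electronic energy in the gas phase.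

A further basis set comes next, and it enters in two levels. The first of them has a 12.9 kcal/mol barrier at B3LYP-D3(BJ)/6-31G(d)//B3LYP-D3(BJ)/def2-SVP in the gas phase, in electronic energy, above the separated molecules. Its energy for the whole step is a reaction energy of -75.9 kcal/mol at B3LYP-D3(BJ)/6-31G(d)//B3LYP-D3(BJ)/def2-SVP in the gas phase, in electronic energy, between the separate, relaxed molecules of the two sides. The second of them has an 18.6 kcal/mol barrier at B3LYP/6-31G(d)//B3LYP-D3(BJ)/def2-SVP in the gas phase, in electronic energy, above the separated molecules. Beside it stands a reaction energy of -70.2 kcal/mol at B3LYP/6-31G(d)//B3LYP-D3(BJ)/def2-SVP in the gas phase, in electronic energy, between the separate, relaxed molecules of the two sides. Measured from the level of the geometry, from B3LYP-D3(BJ)/def2-SVP to B3LYP/6-31G(d)//B3LYP-D3(BJ)/def2-SVP the barrier, counted from the separated molecules, rises by 4.7 kcal/mol; both barriers are in electronic energy in the gas phase.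

The last level brings another functional and another basis set. On the optimised structures it has a 19.3 kcal/mol barrier at M06-2X/6-311+G(d,p)//B3LYP-D3(BJ)/def2-SVP in the gas phase, in electronic energy, above the separated molecules. The two sides are separated there by a reaction energy of -73.9 kcal/mol at M06-2X/6-311+G(d,p)//B3LYP-D3(BJ)/def2-SVP in the gas phase, in electronic energy, between the separate, relaxed molecules of the two sides. Against the level of the geometry, from B3LYP-D3(BJ)/def2-SVP to M06-2X/6-311+G(d,p)//B3LYP-D3(BJ)/def2-SVP the barrier, counted from the separated molecules, rises by 5.4 kcal/mol; both barriers are in electronic energy in the gas phase.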